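`[Rh+2:5]<-1<-2<-3<-4([O:4]C(C(C)(C)C)=[O:6])(<-[cH-]5[cH]1[cH]4[cH]3[cH]52)<-[n:3]1ccccc1-c1[cH:1]c(-c2cc(c(c(O)c2)O)[N+](=O)[O-])on1`

I start at the metal. Next to Rh5 I see a carbon ring, the carboxylate oxygen O4 and the pyridine nitrogen N3. The step is this: `[Rh+2:5]<-1<-2<-3<-4([O:4]C(C(C)(C)C)=[O:6])(<-[cH-]5[cH]1[cH]4[cH]3[cH]52)<-[n:3]1ccccc1-c1[cH:1]c(-c2cc(c(c(O)c2)O)[N+](=O)[O-])on1>>[Rh+2:5]1<-2<-3<-4<-5(<-[cH]6[cH-]2[cH]5[cH]3[cH]46)(<-[O:4]=C(C(C)(C)C)[OH:6])<-[n:3]2ccccc2-c2[c:1]1c(-c1cc(c(c([N+](=O)[O-])c1)O)O)on2`. An arrow marks a ligand atom that lends electrons to the metal, and arrows from neighbouring carbons stand for one side-on hold. At the start Rh5 carries cyclopentadienyl and pivalate. Both geometries and energies were taken from a neural network potential, OrbMol v2. The pyridine ring carries an isoxazole ring at the carbon beside N3, and C1 is the isoxazole carbon that bears H1. Further out hangs a phenyl ring with a nitro group and hydroxyl groups. O6 is the second oxygen of the carboxylate, and it stays off the metal in the starting drawing. In the drawing Rh5-C1 and H1-O6 form while C1-H1 breaks. As drawn, the step is a metalation of an aromatic carbon by rhodium, with the proton passed to a bound carboxylate. In the final drawing O4 stays on the metal as the carbonyl oxygen of an acid, and a new ring holds Rh5, C1 and N3.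

Now my questions. How far does C1 sit from the metal? At the start C1 is within reach of Rh5, a contact that is not drawn. In the starting form Rh5-C1 is 2.40 Å, at the top of the barrier 2.16 Å, in the final form 2.03 Å. How far has H1 travelled on its way to O6? In the starting form C1-H1 is 1.08 Å, at the top of the barrier 1.25 Å. H1-O6 is 1.39 Å at the top of the barrier and 0.98 Å in the final form. Does H1 travel in a line? The angle C1-H1-O6 measures 178° at the top of the barrier. What do the bonds already on the metal do? In the starting form Rh5-O4 is 2.03 Å, at the top of the barrier 2.06 Å, in the final form 2.13 Å. Rh5-N3 goes from 2.12 Å through 2.11 Å at the top of the barrier to 2.12 Å. What angles does the metal hold around C1? The angle O4-Rh5-C1 is 96° at the top of the barrier. The angle N3-Rh5-C1 is 78° at the top of the barrier and 78° in the final form. What charge do I carry along? The system holds a single positive charge, with no counterion.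

I turn to the energies. OrbMol v2 was fitted to ωB97M-V/def2-TZVPD, and a small network taught at that level on similar steps corrected its electronic energies. Zero-point energy is not part of the electronic energies, while a hydrogen moves in this step. Barriers count from the starting minimum, in gas-phase electronic energy. I find a climb of 5.5 kcal/mol to the saddle point. The path was followed from one starting conformer. The barrier counts from the form with one free carboxylate arm, not from the chelate. Counted from the start, the final form is 11.2 kcal/mol lower. From the end I note a return barrier of 16.7 kcal/mol. The remaining steps of the cycle were not computed.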